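`CO[C@:1]12[CH:2]=[CH:9][C@H:4]([O:10][C:5]1=O)[CH:6]=[C:7]2C(F)(F)F>>CO[c:1]1[cH:2][cH:9][cH:4][cH:6][c:7]1C(F)(F)F.O=[C:5]=[O:10]`

`CO[C@@:1]12[CH:2]=[CH:9][C@@H:4]([O:10][C:5]1=O)[CH:6]=[C:7]2SC>>CO[c:1]1[cH:2][cH:9][cH:4][cH:6][c:7]1SC.O=[C:5]=[O:10]`

The two reactions drawn here belong to one class: read from left to right, each is a retro-Diels-Alder loss of carbon dioxide from the bicyclic adduct of a 2-pyrone and an alkyne.

One thing changes between the two drawings: C7 carries a trifluoromethyl group in the trifluoromethyl member and a methylthio group, attached through sulfur, in the methylthio member. All that comes next is the same for both members. Each reactant is a bicycle built on a six-membered all-carbon ring. Going round that ring: C1, C2, C9, C4, C6, C7, with one double bond between C2 and C9 and another between C6 and C7. C1 and C4 are the bridgeheads, and a two-atom bridge spans them. C5, a carbonyl carbon, is bonded to C1, and O10, the ester oxygen, is bonded to C4. C1 also carries a methoxy group, and C4 carries a hydrogen.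

Two bonds break, C1-C5 and C4-O10, and none forms. O10-C5 rises to a double bond. C7 belongs to neither broken bond. It sits directly next to C1, one end of C1-C5, and C6 stands between it and C4.

The products are carbon dioxide, made of C5 and its two oxygens, and a benzene ring from the six ring carbons. That ring has the methoxy group on C1 and the varied group on the neighbouring C7.

Either member's barrier starts from the reactant at its lowest located minimum; the kind of energy and the medium stay the same throughout: electronic energy, in the gas phase; the energies at both levels rest on the geometries optimised at B3LYP-D3(BJ)/def2-SVP; no lower barrier is named where the two lie within 1.0 kcal/mol.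

At B3LYP-D3(BJ)/def2-SVP the barrier is 12.8 kcal/mol for the trifluoromethyl member and 11.4 kcal/mol for the methylthio member: the two lie 1.4 kcal/mol apart, and the methylthio member has the lower barrier.

At ωB97M-V/def2-TZVP, the trifluoromethyl member has a barrier of 17.9 kcal/mol and the methylthio member one of 16.4 kcal/mol; the gap is 1.5 kcal/mol, and the lower barrier is the methylthio member's.

Set against B3LYP-D3(BJ)/def2-SVP, ωB97M-V/def2-TZVP moves the trifluoromethyl member's barrier by +5.1 kcal/mol and the methylthio member's by +5.0 kcal/mol; with its sign, as the methylthio member's barrier less the trifluoromethyl member's, the gap reads -1.4 kcal/mol and then -1.5 kcal/mol: a move of 0.1 kcal/mol.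

With 329 pairs of 247 reactions of this class counted, 4.9 kcal/mol is the median size of a barrier's move and 0.2 kcal/mol that of a gap's; eight of ten gaps move by 0.4 kcal/mol or less; the order that is called at B3LYP-D3(BJ)/def2-SVP, in 129 pairs, stands at ωB97M-V/def2-TZVP in 118, is turned round in none and is too close to call in 11; the class's count takes in this pair too.

When a further pair of the class is taken up, the gap at B3LYP-D3(BJ)/def2-SVP stands for the gap at ωB97M-V/def2-TZVP, give or take 0.4 kcal/mol in eight cases of ten; a barrier by itself moves by 4.9 kcal/mol in the median, at least twice as far as a gap (0.2 kcal/mol); none of these numbers says how accurate either level is.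

This pair's own move of the gap, 0.1 kcal/mol, lies within the 0.4 kcal/mol that covers eight cases of ten; the pair's order holds: the methylthio member has the lower barrier at B3LYP-D3(BJ)/def2-SVP and at ωB97M-V/def2-TZVP.

How often such an estimate holds was counted on some computed cases of the class; for further cases it may hold less often.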